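How high is the barrier for `c1c2ncc(/[CH:8]=[CH:4]/C(c3ccccn3)=O)cc2ccc1.C1[CH:3]=[CH:5][CH:9]=[CH:1]1.FC(F)(F)c1cc(NC(=S)NC2CCCCC2)cc(c1)C(F)(F)F>>n1cc(cc2ccccc21)[C@@H:8]1[C@H:4]([C@@H:1]2C[C@H:3]1[CH:5]=[CH:9]2)C(=O)c1ccccn1.FC(F)(c1cc(C(F)(F)F)cc(c1)NC(=S)NC1CCCCC1)F`, and how long are the two new bonds at its transition state?

The forecaster's first thought was that the thiourea would take no covalent part. The forecaster saw the drawings, the changing bonds, the method and what was asked, and no number. It expected the thiourea to sit on the carbonyl oxygen through its two nitrogen-hydrogen donors. That contact should withdraw electron density from the enone and lower its acceptor orbital.

Let us take the bond lengths next, one small argument at a time. The forecaster reasoned that the ketone would polarise the alkene and make C8 the electrophilic end. It expected C4 to carry the developing enolate character. The bond from C8 to C3 should therefore form ahead of the bond from C4 to C1. The forecaster thought the thiourea would increase this imbalance because charge should flow from the diene into the carbonyl unit. It thought the quinolinyl group on C8 would work somewhat against it because part of its conjugation would be given up as C8 pyramidalises. The forecaster concluded that C8-C3 would be short and C4-C1 clearly the longer of the two at the transition state.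

For the barrier, the forecaster reasoned from a simple enone meeting the cyclopentadiene. It expected the aryl group on C8 to add to that figure through lost conjugation. It also expected bound partners at the reference minimum to raise the apparent barrier. The thiourea contact and the electron-poor pyridyl ketone should give some of that back. The forecaster judged the balance of these effects and gave one figure in electronic energy.

Now look at the structures themselves. C4 bears the carbonyl group, and C8 bears the quinoline ring. C3 and C1 are the two ends of the diene, and the methylene carbon of the cyclopentadiene joins them in the product. C8-C3 and C4-C1 are the new bonds. C4-C8 becomes single, as do C3-C5 and C9-C1, while C5-C9 becomes double.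

Read left to right, the step is a Diels-Alder reaction of an unsaturated carbonyl compound with a thiourea beside it.

Both energies and geometries were produced by the neural network potential OrbMol v2. The potential mimics ωB97M-V with def2-TZVPD. A small network trained on related steps at the potential's target DFT level corrected both geometries and energies.

Values are gas-phase electronic energy, measured from the reactant-side minimum; in that minimum the molecules lie together as a single complex.

The climb to the transition state comes out as a 16.1 kcal/mol barrier. The barrier is counted from one conformer and arrangement of the partners, and a lower one may exist.

The blind guess of 15.0 kcal/mol for the barrier lies 1.1 kcal/mol under the calculated value.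

The step as a whole has a reaction energy of -19.6 kcal/mol from the first minimum to the last, with the products together as one complex.

Now the bonds, and as a yardstick the computation returns C8-C3 of length 1.57 Å at the product end and C4-C1 measuring 1.57 Å in the path's last minimum.

GFN2-xTB yielded the bond orders, of Wiberg's kind.

The alkene bond shows a bond order of 1.38 for C4-C8 at the saddle point.

The ring bonds of the cyclopentadiene carry a bond order of 1.40 for C3-C5, a bond order of 1.41 for C5-C9 and a bond order of 1.49 for C9-C1.

The new bonds appear with a bond order of 0.40 for C8-C3 and a bond order of 0.23 for C4-C1.

At the carbon with the quinoline ring, the optimised structure shows C8-C3 at 2.07 Å at the transition state.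

The guess of 2.10 Å for C8-C3 is 0.03 Å longer than the calculated value.

The other new bond comes out with a C4-C1 separation of 2.36 Å in the transition state.

The forecast of 2.60 Å for C4-C1 is 0.24 Å longer than the calculated value. A hydrogen bond that is not drawn joins a hydrogen on nitrogen of the aryl cyclohexyl thiourea to a carbonyl oxygen at all three points. The carbonyl group on the alkene lies under the diene (endo), and the other approach is not told here.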